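In `c1(NC(/C(C(C)=O)=C/c2cccc[c:9]2[O-:1])=O)sc2CCCCc2c1C#N.[CH3:3][Cl:2]>>c1(NC(/C(C(=O)C)=C/c2[c:9]([O:1][CH3:3])cccc2)=O)sc2c(CCCC2)c1C#N.[Cl-:2]`, O1-C3 has to be made and C3-Cl2 has to be broken. As drawn, the step is an SN2 attack on an alkyl halide by an aryloxide. In the substrate the negative charge stands on O1, which is bonded to C9 of the benzene ring; in the chloromethane C3 carries three hydrogens and Cl2. In the products O1 joins the ring to a methyl group, and Cl2 stands alone as chloride. The acetyl group, the amide and the cyano group appear on both sides as drawn. How high is the barrier of this step? In which kind of energy is a quoted barrier given, and from which zero is it taken?

The origin of coordinates and energies is the neural network potential OrbMol v2. For the values below, gas-phase electronic energy is meant, measured from the separated molecules, save where noted. This step carries a 4.9 kcal/mol barrier above the separate molecules, in electronic energy. The path was traced from a single starting conformer.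

The first thing to vary is the kind of energy. The next kind available for this step is free energy, and its vibrational entropy needs a treatment of the low modes. After Grimme, the entropy of each vibration lies between that of a harmonic oscillator and that of a free rotor, nearer the rotor the softer the vibration, while zero-point energy and enthalpy stay harmonic. Free energy (low modes treated after Grimme, 1 atm and 298 K) instead of electronic energy lifts the barrier counted from the separate molecules by 12.9 kcal/mol. The same saddle point then carries a 17.8 kcal/mol barrier above the separate molecules, in free energy.

The second thing to vary is the zero. For two partners, a barrier can be taken from the separated molecules or from the pair that they form in contact with each other. How far apart do these two zeros lie? The electronic barrier is 11.6 kcal/mol higher from the complex of both partners than from the separate molecules. On this second zero the step has a 16.5 kcal/mol barrier above the complex of the two partners, in electronic energy. Beside it stands a 17.5 kcal/mol barrier above the two partners' complex, in free energy. The potential stands in for ωB97M-V in def2-TZVPD.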